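Look at the drawing with me, before anything else: `CCc1cccc([C:6]#[N+:4][S-:9])c1.Cl[C:3]#[CH:7]>>CCc1cccc(-[c:6]2[n:4][s:9][cH:7][c:3]2Cl)c1`. You can see that C6 carries a benzene ring with an ethyl group at its meta position. C6 is triply bonded to N4, and N4 holds S9; N4 bears the formal positive charge and S9 the negative one. In the other molecule, C3 carries a chlorine atom and C7 a hydrogen atom. As drawn, from left to right, this step is a 1,3-dipolar cycloaddition of a nitrile sulfide to an alkyne. Partner A is `CCc1cccc([C:6]#[N+:4][S-:9])c1`, which bears N4, C6 and S9, and partner B is `[CH:7]#[C:3]Cl`, which bears C3 and C7.

What has to happen? C6-C3 forms and S9-C7 forms. The chlorine-bearing C3 meets C6, and the hydrogen-bearing C7 meets S9. The product is a five-membered ring with the aryl group and the chlorine on neighbouring carbons.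

Now a note on terms: by bond order is meant the Wiberg bond order in the IAO basis, by charge the IAO charge, at B3LYP-D3(BJ)/def2-SVP. How far apart do these atoms still stand at the transition state, and has one new bond come further than the other? The optimised saddle point has lengths of 2.38 Å for C6-C3 and 2.66 Å for S9-C7 at the transition state. The path ends with a C6-C3 distance of 1.45 Å at the product end of the path and an S9-C7 distance of 1.72 Å. By bond order, the calculation has C6-C3 with a bond order of 0.21 at the transition state and S9-C7 with a bond order of 0.26. What of the old multiple bonds? Here the saddle point holds C6-N4 with a bond order of 2.19 and C3-C7 with a bond order of 2.56. C6-C3 stands at 17% of its change in bond order, and S9-C7 stands at 21% of its change in bond order. At the transition state, S9-C7 and C6-C3 are about equally far along. The transition state is early, and the path has a single stage.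

Which partner gives electrons? Partner A has given up 0.10 e of charge at the transition state, and partner B has taken up 0.10 e of charge at the transition state. Look at S9: it has -0.11 e on S9 at the reactant end of the path and then 0.05 e on S9 at the transition state.

Before you turn to energies, one convention: the level is B3LYP-D3(BJ)/def2-TZVP//B3LYP-D3(BJ)/def2-SVP in the gas phase and the energies are given in electronic energy, unless something else is named; a barrier is counted from the separated molecules. The gap from the HOMO of partner A to the LUMO of partner B at B3LYP-D3(BJ)/def2-SVP, 6.6 eV, is larger than the gap from the HOMO of partner B to the LUMO of partner A at B3LYP-D3(BJ)/def2-SVP, 5.7 eV. What does it cost to bend each partner into shape? The electronic distortion energy of partner A at B3LYP-D3(BJ)/def2-SVP in the gas phase, 12.4 kcal/mol, and that of partner B, 11.4 kcal/mol, are about the same. And once they are bent, how do the two interact? The calculation gives an electronic interaction energy of -15.7 kcal/mol between the two distorted partners at the transition state at B3LYP-D3(BJ)/def2-SVP in the gas phase.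

How high is the climb, then? The step has a 10.6 kcal/mol barrier in electronic energy above the separated molecules at B3LYP-D3(BJ)/def2-TZVP//B3LYP-D3(BJ)/def2-SVP in the gas phase. And where does it end? You arrive at a reaction energy in electronic energy between the separate, relaxed molecules of the two sides at B3LYP-D3(BJ)/def2-TZVP//B3LYP-D3(BJ)/def2-SVP in the gas phase that comes to -80.8 kcal/mol. This step's reaction energy is better taken from ωB97M-V/def2-TZVP, which on the same geometries gives -90.0 kcal/mol.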